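`[H]/[N:4]=[C:1](N)\[C:9](C)=[CH:3]\C`

What does an amino group on C3 do to a four-membered ring closure in which C3 itself takes up the new bond?

The two reactions are `[H]/[N:4]=[C:1](N)\[C:9](C)=[CH:3]\C>>C[CH:3]1[NH:4][C:1](N)=[C:9]1C` and `[H]/[N:4]=[C:1](N)\[C:9](C)=[C:3](\C)N>>C[C:9]1=[C:1](N)[NH:4][C:3]1(C)N`. In both, the imine nitrogen N4 and the alkene carbon C3 stand at the two ends of a chain of four atoms, N4, C1, C9 and C3. The bond C3-N4 forms, and a ring of four atoms closes. In the drawn structures C9-C3 drops to a single bond, C1-C9 rises to a double bond, and C1-N4 drops to a single bond. C1 carries an amino group and C9 a methyl group in both members.

Where does the change sit? C3 bears a methyl group and a hydrogen in the hydrogen member. In the amino member that hydrogen is replaced by an amino group. The varied group therefore stands directly on an atom that gains a bond.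

How high is the climb in each case? For the energies, what follows is electronic energy at ωB97M-V/def2-TZVP on geometries from B3LYP-D3(BJ)/def2-SVP in the gas phase wherever nothing else is named, with each barrier counted from the minimum at the reactant end of the path. The calculation gives this result: from the hydrogen member to the amino member the barrier in electronic energy above the minimum at the reactant end of the path at ωB97M-V/def2-TZVP//B3LYP-D3(BJ)/def2-SVP in the gas phase goes down by 1.8 kcal/mol, from 54.1 kcal/mol to 52.3 kcal/mol.

Where does the step end for each member? According to the calculation, the reaction energy in electronic energy between the minima at the two ends of the path at ωB97M-V/def2-TZVP//B3LYP-D3(BJ)/def2-SVP in the gas phase for the hydrogen member, 20.4 kcal/mol, and that for the amino member, 19.4 kcal/mol, are about the same.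

The varied group stands on C3. The bond to ask about next is C3-N4, and the question is how far it has come at each saddle point. On the meaning of the quantity, the bond orders are of Wiberg's kind, in the IAO basis, at B3LYP-D3(BJ)/def2-SVP. The calculation finds that the share of its change in bond order that C3-N4 has made at the transition state of the amino member, 43%, is smaller than that at the transition state of the hydrogen member, 61%.

Where on the path does each saddle point lie? By the calculation, the transition state of the hydrogen member is late, and the transition state of the amino member is central.

How far apart are the two atoms at that point? In the computed geometries, C3-N4 at the transition state of the amino member, 2.25 Å, is longer than that bond at the transition state of the hydrogen member, 2.07 Å.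

Does the distance between C3 and N4 at the transition state go along with the barrier in this pair?

In this pair the lower barrier in electronic energy above the minimum at the reactant end of the path at ωB97M-V/def2-TZVP//B3LYP-D3(BJ)/def2-SVP in the gas phase goes with the longer C3-N4 distance at the transition state.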